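Let us begin with what we have drawn on the board: `O(C)c1ccc(NC(=O)/[CH:9]=[CH:3]/C2=Cc3c(cccc3)CC2)cc1.[CH:2]1=[CH:6][CH:5]=[CH:7]C1>>N(C([C@H:9]1[C@H:7]2[CH:5]=[CH:6][C@@H:2]([C@@H:3]1C1CCc3c(C=1)cccc3)C2)=O)c1ccc(cc1)OC`. On the left stands the substrate. Its amide nitrogen carries a benzene ring with a methoxy group, and the carbonyl carbon of that amide is bonded to C9. C9 is double-bonded to C3, and C3 is bonded to a six-membered ring that holds a double bond of its own and is fused to a benzene ring. Beside it we have the cyclopentadiene, a five-membered ring with the double bonds C2-C6 and C5-C7 and a methylene carbon joining C2 and C7. Now we compare the right side. In the product, C3-C2 forms and C9-C7 forms. C9-C3 turns into a single bond, as do C2-C6 and C5-C7, and C6-C5 turns into a double bond.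

This is a Diels-Alder reaction.

The forecaster saw the drawings, the bonds that change, the method and the questions, but no number. The forecaster pictured the cyclopentadiene held in the reactive shape by its ring, and it expected little organisational cost. It expected the amide carbonyl on C9 to activate the alkene only moderately, since nitrogen donation would weaken its acceptor power. It also expected the conjugation of the group on C3 to be partly lost as C3 pyramidalised, which should raise the barrier. The forecaster assumed that the large aromatic surface and the amide could gain dispersion contact with the diene in the gas phase. The forecaster judged the barrier from this balance of moderate activation, substitution and contact.

For the geometry, the forecaster reasoned that an acceptor alkene would bond preferentially at the carbon remote from the carbonyl. It expected C3-C2 to be the shorter of the two new bonds at the transition state. The forecaster thought that the alkenyl group on C3 would hinder that carbon and stabilise developing character there. It concluded that the gap between the two lengths should be modest.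

Now we turn to the calculation. Both geometries and energies were obtained with OrbMol v2, which is a neural network potential. The potential stands in for ωB97M-V/def2-TZVPD. A small network trained on related steps at the potential's target DFT level corrected both geometries and energies. The measure is gas-phase electronic energy, from the separate molecules. Overall the step has a -26.2 kcal/mol reaction energy, between the separated, relaxed molecules of both sides. How high does the barrier lie? Here we find a 12.1 kcal/mol barrier. The blind forecast of 14.0 kcal/mol for the barrier lies 1.9 kcal/mol over the calculated value. One initial conformer lies behind the barrier.

Next we look at the bonding in the saddle point, and we need a word on our measures. GFN2-xTB gave both the charges and the Wiberg bond orders. The two new bonds appear with a C3-C2 bond order of 0.33 at the transition state and a C9-C7 bond order of 0.31. The substrate's alkene bond shows a C9-C3 bond order of 1.42. In the ring of the diene we read a C2-C6 bond order of 1.45, a C5-C7 bond order of 1.46 and a C6-C5 bond order of 1.40. What about charge? The substrate has taken up electron density at the transition state, and the cyclopentadiene has given up electron density at the saddle point.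

That leaves the distances, and we take the product as our yardstick. It carries C3-C2 at 1.57 Å at the product end and a C9-C7 distance of 1.57 Å in the path's last minimum. Now we return to the saddle point, which has C3-C2 measuring 2.16 Å in the transition structure. The forecast of 2.19 Å for C3-C2 is 0.03 Å longer than the calculated value. The other new bond comes with a C9-C7 separation of 2.24 Å at the transition state. The forecast of 2.32 Å for C9-C7 is 0.08 Å longer than the calculated value. The carbonyl group on the alkene lies under the diene (endo), and the other approach is not told here.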